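On seeing `[CH:3]#[C:9][C:1]1(CC)C[CH2:6]1` drawn next to `CC[C:1]1=[C:9]=[CH:3][CH2:6]C1`, the forecaster thought of a carbon walking across an alkyne. The drawings say this much to anyone. C1 is the ring carbon of a three-membered ring that carries both an ethyl group and the ethynyl group. C6 is one of the ring's two methylene carbons. C3 is the terminal alkyne carbon and bears H3. C9 lies between C1 and C3. In the labelled reaction, `CC[C:1]1([C:9]#[CH:3])C[CH2:6]1>>CC[C:1]1=[C:9]=[CH:3][CH2:6]C1`, C1-C6 breaks and C6-C3 forms. The three-membered ring is gone afterwards, and C1, C9, C3 and C6 are all members of a five-membered ring in which C9 holds two double bonds, one on each side.

The forecaster reasoned that opening the small ring should give some energy back. It thought that the ring made in exchange, with its bent cumulated double bonds, would be costly to hold. The product should therefore lie above the reactant, and the forecaster concluded that the transition state would look like the product. The forecaster pictured C6 travelling a long way to reach C3, and it thought that the bending of the three-carbon unit would have to be largely done by then. To the forecaster, a shift of this kind had no good orbital pathway and asked for much reorganisation of bonds, so the barrier should be high. For the two distances, the forecaster expected the old bond to C1 to be strongly stretched at the top. The new bond to C3 was expected to be somewhat shorter than the old one but still long.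

Now to what the calculation gives, starting with the geometry at the top of the path. The reacting atoms C1, C9, C3 and C6 form a ring of four atoms there, and the path runs in one stage. The optimised saddle point has a single imaginary frequency of 501i cm-1. For the new bond it shows C6-C3 measuring 2.07 Å at the transition state, against C6-C3 measuring 1.51 Å at the product end of the path. On that distance, the blind forecast of 2.10 Å for C6-C3 at the transition state was 0.03 Å too long, which counts as a hit. The old bond starts as C1-C6 measuring 1.52 Å at the reactant end of the path, and the saddle point has C1-C6 measuring 1.88 Å at the transition state. The forecast of 2.25 Å for C1-C6 was 0.37 Å too long. Set side by side, C1-C6 at the transition state, 1.88 Å, is shorter than C6-C3, 2.07 Å.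

Lengths are one way to see how far the bonds have come; bond orders are another. A word on definitions: bond orders are Wiberg bond orders in the IAO basis and charges are IAO charges, at B3LYP-D3(BJ)/def2-SVP. The computed saddle point has C6-C3 with a bond order of 0.36 at the transition state and C1-C6 with a bond order of 0.41. As a share of the whole journey, C6-C3 has made 34% of its change in bond order, while C1-C6 has made 57% of its change in bond order. For the pair, on average the two forming and breaking bonds stand at 46% of their change in bond order. As to where the top of the path lies between the two ends, the blind forecast that the transition state would be late does not hold: the saddle point is central.

The motion at the top can also be divided between the two bonds: C6-C3 makes up 65% of the stretching of the two forming and breaking bonds in the imaginary mode, and C1-C6 makes up 35% of the stretching of the two forming and breaking bonds in the imaginary mode.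

What remains is the cost. For the energies, the level is M06-2X/def2-TZVP//B3LYP-D3(BJ)/def2-SVP in the gas phase and the energies are given in electronic energy, unless something else is named; a barrier is counted from the minimum at the reactant end of the path. The five-membered ring product comes out with a reaction energy of 33.4 kcal/mol in electronic energy between the minima at the two ends of the path at M06-2X/def2-TZVP//B3LYP-D3(BJ)/def2-SVP in the gas phase. The climb to the saddle point is a 75.6 kcal/mol barrier in electronic energy above the minimum at the reactant end of the path at M06-2X/def2-TZVP//B3LYP-D3(BJ)/def2-SVP in the gas phase. Against this number, the blind forecast of 58.0 kcal/mol for the barrier in electronic energy above the minimum at the reactant end of the path at M06-2X/def2-TZVP//B3LYP-D3(BJ)/def2-SVP in the gas phase was 17.6 kcal/mol too low.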